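At the reactant end of the path stands the azide `C[Si](C)(C)Oc1ccnc(N=[N+]=[N-])c1`, and the step as drawn, with labels on the reacting atoms, is `C[Si](C)(C)Oc1cc[n:7][c:9]([N:4]=[N+:3]=[N-:8])c1>>C[Si](C)(C)Oc1cc[n:7]2[c:9](c1)[n:4][n:3][n:8]2`. The six-membered ring holds one nitrogen, N7, and its neighbour C9 carries a chain of three nitrogens, running from N4 through N3 to the terminal N8. A trimethylsilyloxy group stands on the ring carbon para to N7, and none of the changing bonds touches it. As drawn, N3 bears a positive formal charge and N8 a negative one, while N7 is bonded to two ring atoms only. In the reactant N7 and N8 share no bond. Exactly one bond forms in the step, N7-N8, and none breaks. The product as drawn has a five-membered ring fused to the six-membered one. Its atoms are N7, C9, N4, N3 and N8. Three other links differ between the drawings: C9 and N4 are joined by a single bond in the reactant, N4 and N3 by a double bond, N3 and N8 also by a double bond, and in the product all three pairs belong to the new aromatic ring.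

As drawn, from left to right, this step is an azide-tetrazole ring closure.

How many stages does the path take from one drawing to the other? The path has a single stage. Barriers are counted from the minimum at the reactant end of the path; unless something else is named they are given in electronic energy, in the gas phase, at B3LYP-D3(BJ)/def2-SVP. Bond orders are Wiberg bond orders in the IAO basis.

Where does the transition state lie? The transition state lies at 47% of the stretch of the path in which the bonds change, and judged by how far the bond changes have come, the transition state is early. The bond to look at there is N7-N8, the new link between the ring nitrogen and the terminal nitrogen of the chain. 47% into the stretch of the path in which the bonds change, the electronic energy at B3LYP-D3(BJ)/def2-SVP in the gas phase stands at 20.1 kcal/mol above the minimum at the reactant end of the path; N7-N8 is 1.99 Å long (bond order 0.44). How high is that saddle point? The calculation gives a barrier in electronic energy above the minimum at the reactant end of the path at B3LYP-D3(BJ)/def2-SVP in the gas phase that comes to 20.1 kcal/mol, and beside it stands a barrier in electronic energy above the minimum at the reactant end of the path at ωB97M-V/def2-TZVP//B3LYP-D3(BJ)/def2-SVP in the gas phase that comes to 19.7 kcal/mol.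

And where along the stretch does N7-N8 come to its midpoint? N7-N8 is half changed at 60% of the stretch of the path in which the bonds change. Then N7 and N8 are again the atoms to look at. 98% into the stretch of the path in which the bonds change, the electronic energy at B3LYP-D3(BJ)/def2-SVP in the gas phase stands at 5.5 kcal/mol above the minimum at the reactant end of the path; N7-N8 is 1.44 Å long (bond order 1.08). At 98% of that stretch the path is not yet at its end: the energy there lies 4.0 kcal/mol above the minimum at the product end of the path. The step as a whole has a reaction energy in electronic energy between the minima at the two ends of the path at B3LYP-D3(BJ)/def2-SVP in the gas phase that comes to 1.5 kcal/mol. With the geometries unchanged, a better level, ωB97M-V/def2-TZVP, gives this step a reaction energy of -4.1 kcal/mol. In electronic energy the step is therefore downhill, not uphill.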